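What happens in `C/[N:2]=[C:4](\C(F)(F)F)[O:5][c:8]1ccccc1>>C[N:2]([C:4](C(F)(F)F)=[O:5])[c:8]1ccccc1`, and how high is the barrier of that step?

Let us begin with what stands around the reacting atoms in the drawing, and take them along the chain. N2 carries a methyl group and is joined by a double bond to C4. C4 carries a trifluoromethyl group and, as its third neighbour, O5. O5 links C4 to C8, and C8 is the carbon of the phenyl ring that holds the oxygen. So the reactant has a chain of four atoms, N2, C4, O5 and C8, with the methyl group at one end and the phenyl ring at the other.

Now go through the same atoms on the right-hand side. The methyl group is still on N2, the trifluoromethyl group is still on C4, and the phenyl ring is still whole. N2 now holds three carbons: the methyl carbon, C4 and C8. O5 has one neighbour, C4, and is joined to it by a double bond. Count the atoms on each side and you find the same list, so this is an isomerisation: nothing enters and nothing leaves. No atom in either drawing bears a formal charge.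

What has to happen, then? The phenyl ring changes its partner, from oxygen to nitrogen, across C4. C8-O5 breaks and C8-N2 forms, so one bond is lost and one is new. C4 stays bonded to both N2 and O5, but its double bond changes place: O5-C4 rises to a double bond and C4-N2 drops to a single bond. The methyl and trifluoromethyl groups keep all their bonds as drawn.

How high, then, is the saddle point that links these two structures? No structure was relaxed in a solvent: each number there rests on single points at the gas-phase geometries and is set against the gas phase; energies are electronic, at B3LYP-D3(BJ)/def2-SVP, the barrier counted from the minimum at the reactant end of the path; 0.5 kcal/mol or less counts as about the same. For the passage of C8 from O5 to N2, the calculation finds a barrier of 43.6 kcal/mol in the gas phase. In the conductor-like model acetonitrile lowers the barrier by 0.7 kcal/mol and toluene lowers it by 0.3 kcal/mol: the second counts as about the same as in the gas phase. In SMD acetonitrile lowers the barrier by 1.0 kcal/mol and toluene lowers it by 0.8 kcal/mol. For each solvent the two continuum models, the conductor-like one and SMD, give barriers within 0.5 kcal/mol of each other. By charge is meant the IAO charge. The labelled atoms are N2, the nitrogen with the methyl group; C4, the carbon with the trifluoromethyl group; O5, the oxygen on C4; and C8, the phenyl ring carbon; at them C8-N2 forms, C8-O5 breaks, O5-C4 rises to a double bond and C4-N2 drops to a single bond. At the transition state the labelled atoms bear 0.11 e more charge, signs aside, than at the reactant end of the path. Of every 100 steps computed alike whose labelled atoms bear over 0.10 e more charge, signs aside, at the transition state, acetonitrile in the conductor-like model lowers the barrier in 64, leaves it about the same in 20 and raises it in 16: this step is one of the 64 with the lower barrier; in SMD acetonitrile lowers this step's barrier.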